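`COC(OC)[C:10]1=[CH:2][CH2:6][S:5](=O)(=O)[CH2:8][CH:9]=[CH:4]1`

Two methylene carbons, C6 and C8, flank the sulfur S5, which bears two oxygen atoms. Next to C6 stands C2, double-bonded to C10, and C10 carries the dimethoxymethyl group. Next to C8 stands C9, double-bonded to C4, and C4 is bonded to C10. The reactant `COC(OC)C1=CCS(=O)(=O)CC=C1` is a seven-membered ring.

The step as drawn is `COC(OC)[C:10]1=[CH:2][CH2:6][S:5](=O)(=O)[CH2:8][CH:9]=[CH:4]1>>COC(OC)/[C:10]([CH:2]=[CH2:6])=[CH:4]/[CH:9]=[CH2:8].O=[S:5]=O`. As drawn, from left to right, this step is a cheletropic loss of sulfur dioxide from a 2,7-dihydrothiepine 1,1-dioxide to a hexa-1,3,5-triene whose middle double bond is cis along the chain. Two bonds break, C6-S5 and C8-S5, and sulfur leaves with its two oxygen atoms. In the drawn triene, C6-C2, C10-C4 and C9-C8 are double bonds, while C2-C10 and C4-C9 are single bonds.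

The forecaster judged the ring flexible enough for the twist that the triene end would need, and it expected the release of sulfur dioxide to hold the barrier down. The forecaster reasoned that the dimethoxymethyl group on C10 would lend extra delocalization to the C10, C2, C6 fragment as C6 pulled away from sulfur, a mistaken premise, since the group is attached through a saturated carbon and offers at most hyperconjugation, not π conjugation. It expected C6-S5 to loosen first and C8-S5 to come somewhat behind. The forecaster reasoned that two bonds of one kind and a remote substituent should give a single stage with one transition state. That transition state should lie midway between the two ends of the path.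

Now to the path itself: unless something else is named, an energy here is an electronic energy at B3LYP-D3(BJ)/def2-SVP in the gas phase, and a barrier is counted from the minimum at the reactant end of the path. For the bonds, the bond orders are of Wiberg's kind, in the IAO basis.

Where on the path does the transition state lie? The transition state lies at 49% of the stretch of the path in which the bonds change. The bonds to look at there are C6-S5 and C8-S5, and at 49% of the stretch of the path in which the bonds change the electronic energy at B3LYP-D3(BJ)/def2-SVP in the gas phase is 20.3 kcal/mol above the minimum at the reactant end of the path, with C6-S5 at 2.48 Å (bond order 0.21), C8-S5 at 2.27 Å (0.32).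

On the barrier, the computed path gives a 37.1 kcal/mol barrier in electronic energy above the minimum at the reactant end of the path at ωB97M-V/def2-TZVP//B3LYP-D3(BJ)/def2-SVP in the gas phase. Beside it stands a 20.3 kcal/mol barrier in electronic energy above the minimum at the reactant end of the path at B3LYP-D3(BJ)/def2-SVP in the gas phase. The blind forecast of 29.0 kcal/mol for the barrier in electronic energy above the minimum at the reactant end of the path at B3LYP-D3(BJ)/def2-SVP in the gas phase lies 8.7 kcal/mol over the calculated value.

For the position of this saddle point, the blind forecast that the transition state would be central does not hold: the two breaking bonds have made 65% of their change in bond order at the transition state, on average: by that measure (under 40% early, over 60% late) it is late; where it lies on the way, in per cent of the stretch, is another measure.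

Do C6-S5 and C8-S5 change one after the other? The blind forecast that C6-S5 would change before C8-S5 along the path has the numbers leaning its way: they put C6-S5 ahead, though not by enough on every measure for a firm call. The forecast that the path would run in one stage holds: along the path the bonds change in one stage.

Beyond the saddle point, attention returns to C6-S5 and C8-S5: at 97% of the stretch of the path in which the bonds change the electronic energy at B3LYP-D3(BJ)/def2-SVP in the gas phase is 15.6 kcal/mol above the minimum at the reactant end of the path, with C6-S5 at 2.90 Å (bond order 0.04), C8-S5 at 2.72 Å (0.08).

The point at 97% of that stretch is not the path's end: its energy stands 3.2 kcal/mol above the minimum at the product end of the path. The calculation gives a reaction energy in electronic energy between the minima at the two ends of the path at B3LYP-D3(BJ)/def2-SVP in the gas phase that comes to 12.4 kcal/mol. This step's reaction energy is better taken from ωB97M-V/def2-TZVP, which on the same geometries gives +22.6 kcal/mol.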